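`COC(=O)[C:9]1=[C:7](OC(F)(F)F)[C@@H:8]2CC[C@H:6]1[C:3]2=[O:4]`

We have a ketone on the board. C3 is its carbonyl carbon, O4 its oxygen, and C3 is bonded to the two bridgehead carbons C6 and C8: `COC(=O)[C:9]1=[C:7](OC(F)(F)F)[C@@H:8]2CC[C@H:6]1[C:3]2=[O:4]>>COC(=O)[C:9]1=[CH:6]CC[CH:8]=[C:7]1OC(F)(F)F.[C-:3]#[O+:4]`. C6 stands next to C9, which carries the methyl ester group. C8 stands next to C7, which carries the trifluoromethoxy group, and C7 and C9 share a double bond. Walking round the ring, we count C9, C7, C8, two methylene carbons and C6, so the ring has six members, and the carbonyl carbon spans it as a one-carbon bridge.

Now we compare the two sides. C8-C3 and C6-C3 break, and C3 leaves with O4 as carbon monoxide, with C3-O4 rising to a triple bond. In the six-membered ring, C8-C7 rises to a double bond, C9-C6 rises to a double bond, and C7-C9 drops to a single bond.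

The step drawn here, read from left to right, is a cheletropic loss of carbon monoxide from a cyclic ketone to a diene.

The saddle point and the minima on both sides are optimised at B3LYP-D3(BJ)/def2-SVP, and every other level on our board is a single point on those geometries. How high is the saddle point above the reactant? And what does going to each other level do to that barrier? Before we write anything down, we agree on how to read it: unless the sentence names something else, read every energy as electronic energy at B3LYP-D3(BJ)/def2-SVP in the gas phase and every barrier as measured from the reactant at its lowest located minimum.

We take the shifts before the barriers, going one basis set after another within one family of levels and then on to the remaining functional. Take the first single point: going from B3LYP-D3(BJ)/def2-SVP to M06-2X/6-31G(d)//B3LYP-D3(BJ)/def2-SVP, in electronic energy in the gas phase, raises the barrier, counted from the reactant at its lowest located minimum, by 1.6 kcal/mol. Next on the board, going from B3LYP-D3(BJ)/def2-SVP to M06-2X/6-311+G(d,p)//B3LYP-D3(BJ)/def2-SVP, in electronic energy in the gas phase, moves the barrier, counted from the reactant at its lowest located minimum, by 0.4 kcal/mol: the two values count as about the same. With the third single point, going from B3LYP-D3(BJ)/def2-SVP to M06-2X/def2-TZVP//B3LYP-D3(BJ)/def2-SVP, in electronic energy in the gas phase, moves the barrier, counted from the reactant at its lowest located minimum, by 0.1 kcal/mol: the two values count as about the same. That leaves one level, and going from B3LYP-D3(BJ)/def2-SVP to ωB97X-D/6-311+G(d,p)//B3LYP-D3(BJ)/def2-SVP, in electronic energy in the gas phase, raises the barrier, counted from the reactant at its lowest located minimum, by 4.5 kcal/mol.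

Now for the barriers themselves, in the same order, with the geometry's own level at the head. The calculation has a barrier of 33.6 kcal/mol in electronic energy above the reactant at its lowest located minimum at B3LYP-D3(BJ)/def2-SVP in the gas phase. The first single point gives a barrier of 35.2 kcal/mol in electronic energy above the reactant at its lowest located minimum at M06-2X/6-31G(d)//B3LYP-D3(BJ)/def2-SVP in the gas phase. The second brings a barrier of 33.2 kcal/mol in electronic energy above the reactant at its lowest located minimum at M06-2X/6-311+G(d,p)//B3LYP-D3(BJ)/def2-SVP in the gas phase. On the third we write a barrier of 33.7 kcal/mol in electronic energy above the reactant at its lowest located minimum at M06-2X/def2-TZVP//B3LYP-D3(BJ)/def2-SVP in the gas phase. The last entry in this column is a barrier of 38.1 kcal/mol in electronic energy above the reactant at its lowest located minimum at ωB97X-D/6-311+G(d,p)//B3LYP-D3(BJ)/def2-SVP in the gas phase.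

What about the two ends of the path, the reactant on one side and the diene with carbon monoxide on the other? We start a fresh column, again headed by the geometry's own level, with an 11.2 kcal/mol reaction energy in electronic energy between the separate, relaxed molecules of the two sides at B3LYP-D3(BJ)/def2-SVP in the gas phase. Beneath it we put a 9.7 kcal/mol reaction energy in electronic energy between the separate, relaxed molecules of the two sides at M06-2X/6-31G(d)//B3LYP-D3(BJ)/def2-SVP in the gas phase. The next line carries a 5.6 kcal/mol reaction energy in electronic energy between the separate, relaxed molecules of the two sides at M06-2X/6-311+G(d,p)//B3LYP-D3(BJ)/def2-SVP in the gas phase. Then comes a 5.3 kcal/mol reaction energy in electronic energy between the separate, relaxed molecules of the two sides at M06-2X/def2-TZVP//B3LYP-D3(BJ)/def2-SVP in the gas phase. The column closes with a 10.4 kcal/mol reaction energy in electronic energy between the separate, relaxed molecules of the two sides at ωB97X-D/6-311+G(d,p)//B3LYP-D3(BJ)/def2-SVP in the gas phase.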